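This case opens at the reactant end of the path, where each bond stands as drawn in the two molecules: on one side an aryl azide, on the other a terminal alkyne that carries a furan ring. The whole change is written `Fc1c(F)c(F)c([N:1]=[N+:4]=[N-:9])c(F)c1F.c1coc([C:5]#[CH:7])c1>>Fc1c(F)c(F)c(-[n:1]2[n:4][n:9][c:5](-c3ccco3)[cH:7]2)c(F)c1F`. As drawn, from left to right, this step is a 1,3-dipolar cycloaddition of an azide to an alkyne.

In the azide, N1 is bonded to the ring bearing five fluorine atoms, N4 is the central nitrogen with the formal positive charge, and N9 is the terminal nitrogen with the formal negative charge. In the alkyne, C5 is bonded to the furan ring, C7 carries the hydrogen, and C7-C5 is drawn as a triple bond. Two bonds form as drawn: N1-C7 and N9-C5. Read from the labels, N1 pairs with C7, the carbon that bears hydrogen, and N9 pairs with C5, the carbon that bears the furan ring. N4 takes part in neither new bond. The product carries a five-membered ring of three nitrogens and two carbons. C7-C5 and N4-N9 stand in that ring as well. In the product, N1 keeps the fluorinated ring, C5 keeps the furan ring and C7 keeps its hydrogen.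

The drawing shows which atoms must connect; the height of the barrier and the position of the transition state on the path remain open, and this discussion takes them up from the calculation. For what comes next, energies are given in electronic energy at B3LYP-D3(BJ)/def2-SVP in the gas phase and a barrier is counted from the complex of the two partners, unless something else is named. By bond order is meant the Wiberg bond order in the IAO basis, by charge the IAO charge.

How high is the barrier to joining N1 to C7 and N9 to C5? The calculation gives a barrier of 22.0 kcal/mol at B3LYP-D3(BJ)/def2-SVP in the gas phase, in electronic energy, above the complex of the two partners. Beside it stands a barrier of 25.5 kcal/mol at ωB97M-V/def2-TZVP//B3LYP-D3(BJ)/def2-SVP in the gas phase, in electronic energy, above the complex of the two partners.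

Where does the transition state lie? The transition state is reached at 33% of the stretch of the path in which the bonds change. How far have the two forming bonds come there? The two forming bonds have made 23% of their change in bond order at the transition state, on average: by that measure (under 40% early, over 60% late) it is early; where it lies on the way, in per cent of the stretch, is another measure. The path runs in one stage.

The pairs to watch now are N1 with C7 and N9 with C5: 50% into the stretch of the path in which the bonds change, the electronic energy at B3LYP-D3(BJ)/def2-SVP in the gas phase stands at 18.2 kcal/mol above the complex of the two partners; N1-C7 is 2.05 Å long (bond order 0.48), N9-C5 is 1.93 Å long (0.56). Once more the eye goes to C7 and C5, each with its nitrogen: 98% into that stretch the energy stands at -33.2 kcal/mol; N1-C7 is 1.48 Å long (bond order 1.14), N9-C5 is 1.40 Å long (1.22).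

From the point at 98% of that stretch the energy has 26.8 kcal/mol yet to fall to the minimum at the product end of the path. For the whole step, the calculation finds a reaction energy of -60.0 kcal/mol at B3LYP-D3(BJ)/def2-SVP in the gas phase, in electronic energy, between the minima at the two ends of the path.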